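The 4-acetylphenyl member: `CC(=O)c1ccc([C@@H:9]2[CH2:7][C:2](=O)[O:8]2)cc1>>CC(=O)c1ccc([CH:9]=[O:8])cc1.O=[C:2]=[CH2:7]`

The propyl member: `CCC[C@H:9]1[CH2:7][C:2](=O)[O:8]1>>CCC[CH:9]=[O:8].O=[C:2]=[CH2:7]`

The pair shown is made of two reactions of a single class: from left to right as drawn, a [2+2] cycloreversion of a beta-lactone to a ketene and a carbonyl compound each time.

In the 4-acetylphenyl member and the propyl member alike, the left-hand side is one molecule, a four-membered ring of O8, C2, C7 and C9 with a carbonyl oxygen on C2, and the right-hand side is two molecules. One of these is the ketene, which holds C7 and C2 and is identical for the two members; the other is the carbonyl compound, which holds C9 and O8. Two ring bonds are gone on the right-hand side: C7-C9 and O8-C2. C7-C2 rises to a double bond, and C9-O8 rises to a double bond.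

The group that is changed sits on C9, an atom whose bonds change, on both sides of each reaction. In the 4-acetylphenyl member it is a benzene ring joined to C9 through one ring carbon, with the acetyl group on the ring carbon para to that one, further off from the atoms whose bonds change. In the propyl member it is a straight alkyl chain joined to C9 by its end carbon. On the right-hand side C9 is the carbonyl carbon of the product that carries the group, and the ketene holds no part of it.

Two reaction energies within 1.0 kcal/mol of each other are too close to call; otherwise the more negative one is named as the lower; structures are not part of the comparison: reactants and products are the gas-phase ones in both media; the reaction energies compared are electronic ones, from the single level B3LYP-D3(BJ)/def2-SVP; right-hand side less left-hand side, taken between the separate, relaxed molecules of the two sides: that is either member's reaction energy. The reaction energies in the gas phase are 27.1 kcal/mol (the 4-acetylphenyl member) and 30.9 kcal/mol (the propyl member); the two differ by 3.8 kcal/mol, with the 4-acetylphenyl member the lower. The 4-acetylphenyl member has a reaction energy of 27.9 kcal/mol in a conductor-like polarizable continuum model of acetonitrile, the propyl member one of 31.3 kcal/mol: a difference of 3.4 kcal/mol, and the 4-acetylphenyl member lies lower. The difference, the propyl member's reaction energy less the 4-acetylphenyl member's, is itself a reaction energy: that of a formal exchange, the propyl member's reaction run forwards and the 4-acetylphenyl member's run backwards. Putting the conductor-like model of acetonitrile in place of the gas phase shifts the 4-acetylphenyl member's reaction energy by +0.8 kcal/mol and the propyl member's by +0.4 kcal/mol; the difference between the two changes by 0.4 kcal/mol, from +3.8 kcal/mol to +3.4 kcal/mol. For this class the count runs over 170 pairs, which draw on 138 reactions: the median shift of a reaction energy is 0.4 kcal/mol in size, the median change of a difference 0.5 kcal/mol; eight in ten differences change by 1.0 kcal/mol or less; a lower member is named in the gas phase in 136 pairs; in the conductor-like model of acetonitrile that member stays lower in 129, gives way in none, and the call is too close in 7; this pair was itself counted. If the pair is a new one of this class, carry the difference in the gas phase over unchanged; eight times out of ten the difference in the conductor-like model of acetonitrile lies within 1.0 kcal/mol of that; of the 136 ranked pairs the ranking survives in 129; in this class one reaction energy alone shifts no more than a difference changes: 0.4 kcal/mol against 0.5 kcal/mol in the median; what is measured is the change of medium, not the error of the continuum model. For this pair the rule is off by 0.4 kcal/mol, a miss within the 1.0 kcal/mol that covers eight pairs in ten; in the gas phase as in the conductor-like model of acetonitrile, the lower reaction energy belongs to the 4-acetylphenyl member.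

How often such an estimate holds was counted on some computed cases of the class; for further cases it may hold less often.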